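In `c1ccc([C:8]2=[CH:7][CH2:6]S[CH2:4]2)nc1>>c1ccc(-[c:8]2[cH:7][cH:6]s[cH:4]2)nc1.[H][H]`, C6 carries H6 and C4 carries H4, and both carbons are bonded to the ring sulfur. C4 is also bonded to C8, which bears the pyridyl group, and C6 is also bonded to C7, the other end of the ring's double bond. As drawn, from left to right, this step is a loss of dihydrogen from a five-membered ring (a 1,4-elimination across the ring). H4-H6 forms, and C6-H6 and H4-C4 break. C4-C8 and C7-C6 each rise to a double bond, and C8-C7 drops to a single bond.

From these structures one would expect the cost to lie in bringing the two hydrogens close together while both carbon-hydrogen bonds stretch. The forecaster reasoned that little would compensate for this until the six-electron system of the new ring was nearly complete. Sulfur next to both reacting carbons should weaken those carbon-hydrogen bonds somewhat. The forecaster reasoned that the pyridyl group on C8 would change the barrier only slightly because it stands apart from the reacting carbons. For the overall energy, the forecaster judged that the new ring would gain only moderate stabilisation. It argued that the products would give up two strong carbon-hydrogen bonds for one hydrogen-hydrogen bond and a net gain of one weaker pi bond. It expected the step to end uphill in electronic energy.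

For the numbers that follow, unless the sentence names something else, read every energy as electronic energy at ωB97M-V/def2-TZVP on geometries from B3LYP-D3(BJ)/def2-SVP in the gas phase and every barrier as measured from the reactant at its lowest located minimum. The calculation finds a barrier of 62.9 kcal/mol at ωB97M-V/def2-TZVP//B3LYP-D3(BJ)/def2-SVP in the gas phase, in electronic energy, above the reactant at its lowest located minimum. On the height of the saddle point, the blind forecast of 49.0 kcal/mol for the barrier in electronic energy above the reactant at its lowest located minimum at ωB97M-V/def2-TZVP//B3LYP-D3(BJ)/def2-SVP in the gas phase proved 13.9 kcal/mol too low. A second starting point yields a barrier of 62.7 kcal/mol at ωB97M-V/def2-TZVP//B3LYP-D3(BJ)/def2-SVP in the gas phase, in electronic energy, above the minimum at the reactant end of the path.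

Other levels then enter on the same structures. With the saddle point and the minima on both sides kept as optimised at B3LYP-D3(BJ)/def2-SVP, the barrier in electronic energy above the reactant at its lowest located minimum in the gas phase comes to 60.0 kcal/mol at B3LYP-D3(BJ)/def2-SVP, 64.0 kcal/mol at M06-2X/def2-TZVP, 65.3 kcal/mol at ωB97X-D/def2-SVP, 64.8 kcal/mol at ωB97X-D/def2-TZVP and 62.9 kcal/mol at ωB97M-V/def2-TZVP. Each of these values can also be read as a shift. With B3LYP-D3(BJ)/def2-SVP as the reference, M06-2X/def2-TZVP//B3LYP-D3(BJ)/def2-SVP gives a barrier, counted from the reactant at its lowest located minimum, that is 4.0 kcal/mol higher, in electronic energy in the gas phase. In the same comparison, with B3LYP-D3(BJ)/def2-SVP as the reference, ωB97X-D/def2-SVP//B3LYP-D3(BJ)/def2-SVP gives a barrier, counted from the reactant at its lowest located minimum, that is 5.3 kcal/mol higher, in electronic energy in the gas phase. The third shift completes the set: with B3LYP-D3(BJ)/def2-SVP as the reference, ωB97X-D/def2-TZVP//B3LYP-D3(BJ)/def2-SVP gives a barrier, counted from the reactant at its lowest located minimum, that is 4.8 kcal/mol higher, in electronic energy in the gas phase.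

The path ends at the product side. The step carries a 14.6 kcal/mol reaction energy at ωB97M-V/def2-TZVP//B3LYP-D3(BJ)/def2-SVP in the gas phase, in electronic energy, between the minima at the two ends of the path. The same two minima also show a 14.4 kcal/mol reaction energy at B3LYP-D3(BJ)/def2-SVP in the gas phase, in electronic energy, between the minima at the two ends of the path. The two sides carry a 15.8 kcal/mol reaction energy at ωB97M-V/def2-TZVP//B3LYP-D3(BJ)/def2-SVP in the gas phase, in electronic energy, between the separate, relaxed molecules of the two sides. The blind forecast of 9.0 kcal/mol for the reaction energy in electronic energy between the separate, relaxed molecules of the two sides at ωB97M-V/def2-TZVP//B3LYP-D3(BJ)/def2-SVP in the gas phase proved 6.8 kcal/mol too low.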